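`CN(C)C(=O)[C:9]1=[CH:2][C@@H:7](C)[C:6](=[O:5])[CH2:3]1`

The ring of the reactant has five atoms, and its carbonyl carbon C6, double-bonded to O5, stands between two different neighbours. On one side lies C7, a ring carbon that bears a methyl group and one hydrogen. On the other side lies C3, a plain methylene. C7 is joined to C2, C3 is joined to C9, and the ring double bond runs between C2 and C9. C2 bears one hydrogen and no other group. C9 also carries the dimethylamide group, which therefore stands on the double bond and two ring bonds from C6. Written out with these labels, the step is `CN(C)C(=O)[C:9]1=[CH:2][C@@H:7](C)[C:6](=[O:5])[CH2:3]1>>CN(C)C(=O)[C:9](/[CH:2]=[CH:7]\C)=[CH2:3].[C-:6]#[O+:5]`. The right-hand side has two molecules where the left has one.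

As drawn, from left to right, this step is a cheletropic loss of carbon monoxide from a cyclic ketone to a diene.

Reading the two sides against each other gives the bonds at stake. C7-C6 and C3-C6 break, so C6 leaves the ring with O5, and in the carbon monoxide on the right these two atoms are joined by a triple bond. C7-C2 rises to a double bond, C9-C3 rises to a double bond, and C2-C9 drops to a single bond. The four carbons C3, C9, C2 and C7 stay joined in a chain, with the methyl group still on C7 and the dimethylamide group still on C9.

What should happen to these bonds can be guessed from the structures alone. The forecaster reasoned that C7-C6 would be the weaker of the two bonds to C6, with C7 the more substituted carbon. It reasoned that the methyl group would support the radical-like character developing at C7. The forecaster expected C7-C6 to stretch ahead and C3-C6 to come behind it. The forecaster thought that the barrier should be governed by two strong carbon-carbon sigma bonds breaking at once against a gain in diene conjugation. The forecaster judged that the triple bond of carbon monoxide and the opening of the ring would roughly make up for the loss of those two sigma bonds. It concluded that the transition state should sit midway along the change. The forecaster pictured a path of one stage through one transition state with no intermediate.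

Now the path, from the reactant end onward. Energies are given in electronic energy at B3LYP-D3(BJ)/def2-SVP in the gas phase, unless something else is named, and a barrier is counted from the minimum at the reactant end of the path. For the changing bonds, the bond orders are of Wiberg's kind, in the IAO basis and the charges are IAO charges. The overall shape of the path comes next.

The blind forecast that the path would run in one stage holds: the path runs in one stage.

The two bonds to C6 are the ones to keep in view, and the closed ring is the place to begin. 1% into the stretch of the path in which the bonds change, the electronic energy at B3LYP-D3(BJ)/def2-SVP in the gas phase stands at 15.4 kcal/mol above the minimum at the reactant end of the path; C7-C6 is 1.62 Å long (bond order 0.89), C3-C6 is 1.57 Å long (0.92).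

Where does the transition state lie? The transition state comes at 56% of the stretch of the path in which the bonds change. As regards its place, the blind forecast that the transition state would be central does not hold: judged by how far the bond changes have come, the transition state is late. What do the two bonds to C6 look like there? 56% into the stretch of the path in which the bonds change, the electronic energy at B3LYP-D3(BJ)/def2-SVP in the gas phase stands at 55.1 kcal/mol above the minimum at the reactant end of the path; C7-C6 is 2.17 Å long (bond order 0.36), C3-C6 is 2.14 Å long (0.39).

How high is that summit? The calculation arrives at a barrier in electronic energy above the minimum at the reactant end of the path at B3LYP-D3(BJ)/def2-SVP in the gas phase that comes to 55.1 kcal/mol. Beside it stands a barrier in electronic energy above the minimum at the reactant end of the path at ωB97M-V/def2-TZVP//B3LYP-D3(BJ)/def2-SVP in the gas phase that comes to 57.8 kcal/mol. The blind forecast of 48.0 kcal/mol for the barrier in electronic energy above the minimum at the reactant end of the path at B3LYP-D3(BJ)/def2-SVP in the gas phase lies 7.1 kcal/mol under the calculated value.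

Do the two bonds to C6 go one after the other, or do they move as a pair? C7-C6 reaches half of its change at 47% of the stretch of the path in which the bonds change, and C3-C6 reaches half of its change at 49% of that stretch. C7-C6 and C3-C6 are about equally far along at the transition state. Concerning their sequence, the blind forecast that C7-C6 would change before C3-C6 along the path does not hold: along the path C7-C6 and C3-C6 change together.

The next thing to look at is what remains of the two bonds to C6 toward the close of the stretch. 97% into the stretch of the path in which the bonds change, the electronic energy at B3LYP-D3(BJ)/def2-SVP in the gas phase stands at 41.0 kcal/mol above the minimum at the reactant end of the path; C7-C6 is 2.63 Å long (bond order 0.06), C3-C6 is 2.61 Å long (0.06). At 97% of that stretch the path is not yet at its end: the energy there lies 11.2 kcal/mol above the minimum at the product end of the path. The step as a whole has a reaction energy of 29.8 kcal/mol in electronic energy between the minima at the two ends of the path at B3LYP-D3(BJ)/def2-SVP in the gas phase. In electronic energy at this level, the step is more uphill than the forecaster expected in judging that the gains would roughly make up for the lost sigma bonds.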